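Take the labels in `CCOC(=O)[C:2]#[N+:6][S-:8].CC(C)(C)[C:3]#[CH:1]>>CCOC(=O)[c:2]1[n:6][s:8][c:3](C(C)(C)C)[cH:1]1` and you can name the bonds to be made and broken. As drawn, from left to right, this step is a 1,3-dipolar cycloaddition of a nitrile sulfide to an alkyne. Which bonds must you make? Two bonds form: C2-C1, between the nitrile carbon and the terminal carbon of the alkyne, and S8-C3, between the sulfur and the inner alkyne carbon. Which must you break? No pair of bonded atoms comes apart here. What you give up is two triple bonds: C2-N6 in the nitrile sulfide `CCOC(=O)[C:2]#[N+:6][S-:8]`, and C1-C3 in the alkyne `[CH:1]#[C:3]C(C)(C)C`. The product `CCOC(=O)[c:2]1[cH:1][c:3](C(C)(C)C)[s:8][n:6]1` is a single molecule with a five-membered ring that holds one nitrogen, one sulfur and three carbons. Both of those atom pairs stay bonded there, drawn as ring bonds. What sits at the reacting atoms? C2 carries the ethyl ester group, C3 carries the tert-butyl group, and C1 carries a hydrogen. On the left side, N6 has a formal positive charge and S8 a formal negative charge; in the product, neither atom has a formal charge. On the right side, you find C1 in the ring between the ester-bearing C2 and the tert-butyl-bearing C3. The two reaction energies told here are taken between the separate, relaxed molecules of the two sides, as the product side's energy less the reactant side's; in this class two molecules become one; everything here is at B3LYP-D3(BJ)/def2-SVP in the gas phase, the geometries and harmonic frequencies too. For this step the calculation gives a reaction energy of -86.9 kcal/mol in electronic energy and of -82.7 kcal/mol with zero-point energy: its correction is +4.2 kcal/mol. Every vibration keeps some energy even at absolute zero, its zero-point energy; where two molecules join, part of their translation and rotation turns into new vibrations, which add to the product side's zero-point energy. Over all 22,029 computed steps in which two molecules become one, whatever their class, none larger than 28 non-hydrogen atoms, around a median of +4.5 kcal/mol, four in five of the corrections lie from +3.4 kcal/mol to +5.6 kcal/mol; for a step whose class is not counted, that gives: electronic reaction energy plus 4.5 kcal/mol, margin 1.1 kcal/mol. That count is mostly of cycloadditions, though, and a whole class of any kind can lie outside its margin. Within the class, over 396 counted steps, the correction has its median at +4.1 kcal/mol; +3.6 kcal/mol to +4.8 kcal/mol holds four of five; the step told here stands inside that range. For a further step of the class: add 4.1 kcal/mol to its electronic reaction energy to obtain the one with zero-point energy; margin 0.7 kcal/mol, as far as that range reaches from the median; it is the correction's spread that the margin measures: how accurate the reaction energy is at this level is another matter. Here the rule by the count of molecules yields -82.4 kcal/mol and the calculation -82.7 kcal/mol: a gap of 0.3 kcal/mol, inside that rule's margin of 1.1 kcal/mol. With the class known, -86.9 kcal/mol plus 4.1 kcal/mol comes to -82.8 kcal/mol, which leaves 0.1 kcal/mol to the computed -82.7 kcal/mol, inside the class's margin of 0.7 kcal/mol; on this step the class's rule is the closer of the two.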